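What could the forecaster see? The structures, the bonds that change, the level, the medium and what was asked. It saw no number of the calculation. I start where it started, with the drawing.

The reaction as drawn is `COC(=O)[CH:4]=[N+:8]=[N-:1].C[C:3]#[C:9]c1ccco1>>COC(=O)[C@@H:4]1[N:8]=[N:1][C:9](c2ccco2)=[C:3]1C`. As drawn, from left to right, this step is a 1,3-dipolar cycloaddition of a diazo compound to an alkyne. Partner A is `COC(=O)[CH:4]=[N+:8]=[N-:1]`, which bears N1, C4 and N8, and partner B is `C[C:3]#[C:9]c1ccco1`, which bears C3 and C9.

I read the drawing atom by atom. N8 carries the formal plus charge and N1 the formal minus charge. C4 bears the ester group. C3 bears a methyl group and C9 bears a furyl ring. Two bonds form: C4-C3 and N1-C9. That closes a five-membered ring of C4, N8, N1, C9 and C3. C4-N8 drops to a single bond. C3-C9 drops to a double bond. So much is plain from the drawing.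

Now I follow the forecaster, before I touch a number. The forecaster reasoned that C4 would be the nucleophilic end of partner A. It reasoned that C4 should reach C3 first because negative character could then sit on C9 and spread into the furyl ring. The forecaster thought N1 would be the weaker nucleophile. It expected the bond from N1 to C9 to lag. At the transition state it expected a short C4-C3 contact and a long N1-C9 contact. The forecaster judged an internal alkyne to be a sluggish partner compared with a terminal one. That should show in the barrier above the complex of the two partners. The forecaster reasoned that the ring would be only partly formed and that partner B would keep much of its triple-bond character. It concluded that the transition state would be central.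

Now the calculation, one item at a time. The path has a single stage. I go to the saddle point and keep the two contacts apart. The carbon side comes up for measuring now. The optimised structure has C4-C3 at 2.24 Å at the transition state. The forecast of 2.22 Å for C4-C3 was 0.02 Å too short, which counts as a hit. Then the nitrogen side. The same structure has N1-C9 at 2.27 Å. The forecast of 2.68 Å for N1-C9 was 0.41 Å too long. I want the finished ring beside these. The path ends with C4-C3 at 1.50 Å at the product end of the path and N1-C9 at 1.44 Å.

Energy is my next question. Unless something else is named, an energy here is an electronic energy at ωB97M-V/def2-TZVP on geometries from B3LYP-D3(BJ)/def2-SVP in the gas phase and a barrier is counted from the complex of the two partners. I begin with the frontier orbitals of the partners. I set the HOMO of partner B at -5.9 eV at B3LYP-D3(BJ)/def2-SVP beside the LUMO of partner A at -2.0 eV at B3LYP-D3(BJ)/def2-SVP. The gap from the HOMO of partner A to the LUMO of partner B at B3LYP-D3(BJ)/def2-SVP, 6.2 eV, is larger than the gap from the HOMO of partner B to the LUMO of partner A at B3LYP-D3(BJ)/def2-SVP, 3.8 eV. The charges are IAO charges and the bond orders are of Wiberg's kind, in the IAO basis, at B3LYP-D3(BJ)/def2-SVP. Does charge move between the partners on the way up? Partner A has given up 0.07 e of charge at the transition state, and partner B has taken up 0.07 e of charge at the transition state.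

What does each partner pay to reach the saddle point? The electronic distortion energy of partner A at B3LYP-D3(BJ)/def2-SVP in the gas phase, 20.0 kcal/mol, is larger than that of partner B, 13.9 kcal/mol. Then the two distorted partners meet. The 20.0 kcal/mol of electronic energy to distort partner A, the 13.9 kcal/mol of electronic energy to distort partner B and the electronic interaction energy of -17.3 kcal/mol between them add up to the barrier of 16.6 kcal/mol in electronic energy above the separated molecules at B3LYP-D3(BJ)/def2-SVP in the gas phase. The step as a whole carries a -39.3 kcal/mol reaction energy at ωB97M-V/def2-TZVP//B3LYP-D3(BJ)/def2-SVP in the gas phase, in electronic energy, between the minima at the two ends of the path. Now the climb from the complex. The calculation gives a 27.9 kcal/mol barrier at ωB97M-V/def2-TZVP//B3LYP-D3(BJ)/def2-SVP in the gas phase, in electronic energy, above the complex of the two partners. The blind forecast of 21.0 kcal/mol for the barrier in electronic energy above the complex of the two partners at ωB97M-V/def2-TZVP//B3LYP-D3(BJ)/def2-SVP in the gas phase was 6.9 kcal/mol too low.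

The bonds remain. How far have they come at the saddle point? The two new bonds stand at a bond order of 0.31 for C4-C3 at the transition state and a bond order of 0.27 for N1-C9. Among the bonds already present I find a bond order of 1.24 for C4-N8, a bond order of 2.36 for C3-C9 and a bond order of 2.32 for N8-N1. C4-C3 has covered 31% of the way to its product bond order. On the nitrogen side, N1-C9 has covered 25% of the way to its product bond order. On average the two forming bonds stand at 28% of their change in bond order. The blind forecast that the transition state would be central does not hold: this is an early transition state.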